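`CC(=O)O[C:6](=[CH2:2])[CH2:1][Se@@:9](C)=[O:8]>>CC(=O)O[C:6]([CH2:2][O:8][Se:9]C)=[CH2:1]`

`C[Se@@:9]([CH2:1][C:6](c1ncco1)=[CH2:2])=[O:8]>>C[Se:9][O:8][CH2:2][C:6](c1ncco1)=[CH2:1]`

The two reactions drawn here belong to one class: read from left to right, each is a [2,3]-sigmatropic rearrangement of an allylic sulfoxide or selenoxide (the Mislow-Evans type).

The single change between the two structures is the group on C6: the acetoxy member carries an acetoxy group there, the oxazol-2-yl member an oxazole ring. The acetoxy group is bound to C6 through its ester oxygen, the oxazole ring through the carbon between its nitrogen and its oxygen. Each reactant is an allylic methyl selenoxide: Se9 bears a methyl group and O8 and is joined to the methylene carbon C1. C1 is joined to C6, and C6 is double-bonded to the methylene end C2. In both members, C2-O8 forms and C1-Se9 breaks. Se9-O8 drops to a single bond, C2-C6 drops to a single bond, and C6-C1 rises to a double bond. At the transition state, C1, C6, C2, O8 and Se9 make up a ring of five atoms. The changed group sits on C6, a member of that ring, next to both C1 and C2 and at neither end of the bond that forms or the bond that breaks. Each product keeps its group on C6, with C1 now the methylene end of the double bond. C2 carries O8, and O8 carries Se9, which keeps its methyl group.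

Either member's barrier starts from the reactant at its lowest located minimum; both media use one set of geometries, optimised in the gas phase; gaps of 1.0 kcal/mol or less are left uncalled; every barrier below is an electronic energy at B3LYP-D3(BJ)/def2-SVP. The acetoxy member comes to a barrier of 11.7 kcal/mol in the gas phase, the oxazol-2-yl member to one of 9.2 kcal/mol; the oxazol-2-yl member's is the lower by 2.5 kcal/mol. In a conductor-like polarizable continuum model of toluene the barrier is 13.2 kcal/mol for the acetoxy member and 10.3 kcal/mol for the oxazol-2-yl member, a gap of 2.9 kcal/mol with the oxazol-2-yl member as the lower. Going from the gas phase to the conductor-like model of toluene, the barrier of the acetoxy member moves by +1.5 kcal/mol, that of the oxazol-2-yl member by +1.1 kcal/mol; the gap between the two, counted as the oxazol-2-yl member's barrier less the acetoxy member's, changes from -2.5 kcal/mol to -2.9 kcal/mol, by 0.4 kcal/mol. Over 156 counted pairs, made of 125 reactions of this class, the sizes of the moves have these medians: 1.5 kcal/mol for a barrier, 0.2 kcal/mol for a gap; for eight of ten gaps the move is 0.6 kcal/mol or less; 86 of the pairs have a gap that is called in the gas phase: in the conductor-like model of toluene the order is kept in 77 of these, turned round in none and too close to call in 9; this pair is one of those counted. With a further pair of the class in view, the gap in the gas phase carries over to the conductor-like model of toluene as it is, within 0.6 kcal/mol in eight cases of ten; the barriers themselves move at least twice as far: 1.5 kcal/mol in the median against 0.2 kcal/mol; these numbers are on the change of medium alone, not on how true the continuum model is. Here the gap moves by 0.4 kcal/mol, which is within the allowance of 0.6 kcal/mol; and the order stands: the lower barrier is the oxazol-2-yl member's in the gas phase and in the conductor-like model of toluene.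

How often such an estimate holds was counted on some computed cases of the class; for further cases it may hold less often.

Outside that comparison, on the same geometries, the more reliable ωB97M-V/def2-TZVP gives gas-phase barriers of 20.4 kcal/mol for the acetoxy member and 16.4 kcal/mol for the oxazol-2-yl member.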